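In the reaction `COC(OC)[C:1]1=[C:5](C#N)[C@@H:2]2O[C@H:3]1[CH:4]=[CH:7]2>>COC(OC)[c:1]1[c:5](C#N)[cH:2]o[cH:3]1.[CH:7]#[CH:4]`, C1 carries the dimethoxymethyl group and C5 carries the cyano group, and these two atoms are joined by a double bond. C2 stands next to C5 and C3 next to C1; each of the two bears one hydrogen, and the ring oxygen links them. C4 and C7 are doubly bonded to each other, and each bears one hydrogen and no substituent.

As drawn, from left to right, this step is a retro-Diels-Alder loss of an alkyne from a 7-oxanorbornadiene to a furan.

C2-C7 and C3-C4 break. The furan ring keeps C1, C5, C2, C3 and the oxygen, and C4 and C7 leave as the alkyne.

The forecaster reasoned that the bicyclic skeleton would be relieved of its tension and that the furan ring would bring stabilisation. The forecaster argued that the two lost sigma bonds and a poorly stabilised alkyne would count against this, so the step should run downhill, though not dramatically. The forecaster reasoned that both bonds would have to lengthen before the furan ring brought any stabilisation. It thought the groups on C1 and C5 would modulate that climb slightly.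

Barriers are counted from the reactant at its lowest located minimum; unless something else is named they are given in electronic energy, in the gas phase, at ωB97M-V/def2-TZVP//B3LYP-D3(BJ)/def2-SVP. The calculation gives a 43.2 kcal/mol barrier in electronic energy above the reactant at its lowest located minimum at ωB97M-V/def2-TZVP//B3LYP-D3(BJ)/def2-SVP in the gas phase. The blind forecast of 33.0 kcal/mol for the barrier in electronic energy above the reactant at its lowest located minimum at ωB97M-V/def2-TZVP//B3LYP-D3(BJ)/def2-SVP in the gas phase came out 10.2 kcal/mol too low.

The kind of energy comes next. Zero-point energy brings in a 40.1 kcal/mol barrier in electronic energy with zero-point energy above the reactant at its lowest located minimum at ωB97M-V/def2-TZVP//B3LYP-D3(BJ)/def2-SVP in the gas phase. The enthalpy stage shows a 40.6 kcal/mol barrier in enthalpy above the reactant at its lowest located minimum at ωB97M-V/def2-TZVP//B3LYP-D3(BJ)/def2-SVP in the gas phase. Free energy then stands at a 40.1 kcal/mol barrier in free energy (harmonic, 1 atm) above the reactant at its lowest located minimum at ωB97M-V/def2-TZVP//B3LYP-D3(BJ)/def2-SVP in the gas phase. Going from electronic energy to free energy (harmonic, 1 atm) at B3LYP-D3(BJ)/def2-SVP in the gas phase lowers the barrier, counted from the reactant at its lowest located minimum, by 3.1 kcal/mol.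

The treatment of low modes after Grimme places each vibration's entropy between that of a harmonic oscillator and that of a free rotor, the closer to the rotor the softer the vibration, while zero-point energy and enthalpy stay harmonic. With that treatment the saddle point stands at a 39.9 kcal/mol barrier in free energy (low modes after Grimme, 1 atm) above the reactant at its lowest located minimum at ωB97M-V/def2-TZVP//B3LYP-D3(BJ)/def2-SVP in the gas phase. The other standard state brings a 40.1 kcal/mol barrier in free energy (harmonic, 1 M) above the reactant at its lowest located minimum at ωB97M-V/def2-TZVP//B3LYP-D3(BJ)/def2-SVP in the gas phase, and beside it a 39.9 kcal/mol barrier in free energy (low modes after Grimme, 1 M) above the reactant at its lowest located minimum at ωB97M-V/def2-TZVP//B3LYP-D3(BJ)/def2-SVP in the gas phase.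

From where is the climb counted? All of these figures start from the zero named in the convention above. A second starting point lies at the end of the path itself. The saddle point then has a 42.8 kcal/mol barrier in electronic energy above the minimum at the reactant end of the path at ωB97M-V/def2-TZVP//B3LYP-D3(BJ)/def2-SVP in the gas phase.

The step leads on to its products. The path closes on a reaction energy of 10.8 kcal/mol in electronic energy between the minima at the two ends of the path at B3LYP-D3(BJ)/def2-SVP in the gas phase. The same two ends show a reaction energy of 14.0 kcal/mol in electronic energy between the minima at the two ends of the path at ωB97M-V/def2-TZVP//B3LYP-D3(BJ)/def2-SVP in the gas phase. The step ends with a reaction energy of 18.9 kcal/mol in electronic energy between the separate, relaxed molecules of the two sides at ωB97M-V/def2-TZVP//B3LYP-D3(BJ)/def2-SVP in the gas phase. The blind forecast of -10.0 kcal/mol for the reaction energy in electronic energy between the separate, relaxed molecules of the two sides at ωB97M-V/def2-TZVP//B3LYP-D3(BJ)/def2-SVP in the gas phase came out 28.9 kcal/mol too low.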